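What do people mean by "the barrier" of this step, when one saddle point can carry several numbers?

Start with the bonds. In the reaction as drawn, `O=[N+]([O-])c1cccc(/[CH:3]=[CH:4]\[CH2:2][SiH3:6])c1>>O=[N+]([O-])c1cccc([C@@H:3]([CH:4]=[CH2:2])[SiH3:6])c1`, Si6-C3 forms and Si6-C2 breaks. Read the chain that links those two carbons: C2 is bonded to C4, and C4 is bonded to C3, the carbon that carries the ring with the nitro group. In the reactant the double bond lies between C3 and C4. In the product C2-C4 rises to a double bond, and C4-C3 drops to a single bond. The ring and its nitro group stay as they are. C3 ends up carrying four different groups: a hydrogen, the silyl group, the vinyl arm and the ring. C2 ends up as a terminal methylene.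

The step drawn here, read from left to right, is a 1,3-silyl shift of an allylsilane.

Now to your question. A barrier is a difference between two energies, and each quoted value has to say where its count begins and how its energies were obtained. That leaves three things to ask. How high is the climb? From which point is it counted? Does the number move when the level changes, or when a medium surrounds the molecule?

For this saddle point we fix one convention: the level is ωB97M-V/def2-TZVP//B3LYP-D3(BJ)/def2-SVP in the gas phase and the energies are given in electronic energy, unless something else is named; a barrier is counted from the reactant at its lowest located minimum. The calculation gives a 48.0 kcal/mol barrier in electronic energy above the reactant at its lowest located minimum at ωB97M-V/def2-TZVP//B3LYP-D3(BJ)/def2-SVP in the gas phase.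

Next, the starting point. Walk from the saddle point towards the reactant side and you reach the minimum at that end of the path. Counted from there, the step has a 48.1 kcal/mol barrier in electronic energy above the minimum at the reactant end of the path at ωB97M-V/def2-TZVP//B3LYP-D3(BJ)/def2-SVP in the gas phase.

Next, keep the structures and change the level. On the geometries optimised at B3LYP-D3(BJ)/def2-SVP, the saddle point's and those of the minima on both sides, the barrier in electronic energy above the reactant at its lowest located minimum in the gas phase comes to 48.0 kcal/mol at B3LYP-D3(BJ)/def2-SVP, 46.1 kcal/mol at M06-2X/def2-TZVP, 45.9 kcal/mol at PBE0-D3(BJ)/def2-SVP and 48.0 kcal/mol at ωB97M-V/def2-TZVP. Take the shifts one at a time. Set against B3LYP-D3(BJ)/def2-SVP, M06-2X/def2-TZVP//B3LYP-D3(BJ)/def2-SVP lowers the barrier, counted from the reactant at its lowest located minimum, by 1.9 kcal/mol, both in electronic energy in the gas phase. Next, set against B3LYP-D3(BJ)/def2-SVP, PBE0-D3(BJ)/def2-SVP//B3LYP-D3(BJ)/def2-SVP lowers the barrier, counted from the reactant at its lowest located minimum, by 2.1 kcal/mol, both in electronic energy in the gas phase.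

Last comes the medium, with two continuum models for each of two solvents. For the first solvent, going from the gas phase to a conductor-like polarizable continuum model of acetonitrile at B3LYP-D3(BJ)/def2-SVP, in electronic energy, lowers the barrier, counted from the reactant at its lowest located minimum, by 1.1 kcal/mol, and going from the gas phase to the SMD (solvation model based on density) continuum model of acetonitrile at B3LYP-D3(BJ)/def2-SVP, in electronic energy, moves the barrier, counted from the reactant at its lowest located minimum, by 0.7 kcal/mol, which counts as about the same. For the second solvent, going from the gas phase to a conductor-like polarizable continuum model of toluene at B3LYP-D3(BJ)/def2-SVP, in electronic energy, moves the barrier, counted from the reactant at its lowest located minimum, by 0.6 kcal/mol, which counts as about the same, and going from the gas phase to the SMD (solvation model based on density) continuum model of toluene at B3LYP-D3(BJ)/def2-SVP, in electronic energy, moves the barrier, counted from the reactant at its lowest located minimum, by 0.0 kcal/mol, which counts as about the same.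

Where does the step lead? The step has a reaction energy of 4.0 kcal/mol in electronic energy between the minima at the two ends of the path at ωB97M-V/def2-TZVP//B3LYP-D3(BJ)/def2-SVP in the gas phase. The calculation also gives a reaction energy of 5.7 kcal/mol in electronic energy between the minima at the two ends of the path at B3LYP-D3(BJ)/def2-SVP in the gas phase.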